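`CC(=O)/[CH:6]=[N+:1](\C)[CH2-:2].CC(C)[C:3]#[CH:5]>>CC(=O)[C@H:6]1[N:1](C)[CH2:2][CH:5]=[C:3]1C(C)C`

`CC/[CH:6]=[N+:1](\C)[CH2-:2].CC(C)[C:3]#[CH:5]>>CC[C@@H:6]1[N:1](C)[CH2:2][CH:5]=[C:3]1C(C)C`

The two reactions shown share their class: either one, taken from left to right as drawn, is a 1,3-dipolar cycloaddition of an azomethine ylide to an alkyne.

One swap separates the two structures: the acetyl member has an acetyl group on C6, and the ethyl member has an ethyl group there. On the left of each member stand an azomethine ylide and an alkyne. In the ylide, C6 is double-bonded to N1, N1 carries a methyl group and a formal plus charge, and C2 is a methylene end on N1 with a formal minus charge. In the alkyne, C3 carries an isopropyl group, C5 carries a hydrogen, and C3-C5 is the triple bond. On the right of each member stands one molecule with a ring of five atoms: N1, C2, C5, C3, C6. New on the right, in both members: C6-C3 and C2-C5. No connection between two atoms is gone, but C3-C5 is drawn double in the ring, the carbon-nitrogen double bond of the ylide is drawn single, and both formal charges are gone. The changed group sits directly on C6 on both sides, so it is on an atom that gets a new bond. In the ylide that atom is the carbon end of the double bond to N1; in the ring it lies between N1 and C3.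

Reaction energies are ranked with their signs, the more negative being the lower, and not ranked at 1.0 kcal/mol or less apart; reactants and products keep the structures optimised at B3LYP-D3(BJ)/def2-SVP, at whichever level their energy is computed; either member's reaction energy is a difference between the separate, relaxed molecules of the two sides: right-hand side less left-hand side; only the level changes; the reaction energies stay electronic and in the gas phase.

Taken at B3LYP-D3(BJ)/def2-SVP, the reaction energy is -72.3 kcal/mol in the acetyl member's case and -90.5 kcal/mol in the ethyl member's: a difference of 18.2 kcal/mol, and the ethyl member lies lower.

At ωB97M-V/def2-TZVP the acetyl member shows a reaction energy of -75.8 kcal/mol, the ethyl member one of -92.6 kcal/mol, so that the ethyl member lies 16.8 kcal/mol lower.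

The difference, the ethyl member's reaction energy less the acetyl member's, is itself a reaction energy: that of a formal exchange, the ethyl member's reaction run forwards and the acetyl member's run backwards.

Putting ωB97M-V/def2-TZVP in place of B3LYP-D3(BJ)/def2-SVP shifts the acetyl member's reaction energy by -3.5 kcal/mol and the ethyl member's by -2.1 kcal/mol; that takes the difference from -18.2 kcal/mol to -16.8 kcal/mol: a change of 1.4 kcal/mol.

Within the class (876 counted pairs from 582 reactions), this change of level shifts a reaction energy by 3.6 kcal/mol and the difference within a pair by 0.9 kcal/mol, median sizes; in eight pairs out of ten the difference changes by at most 2.0 kcal/mol; a lower member can be named at B3LYP-D3(BJ)/def2-SVP in 763 pairs: at ωB97M-V/def2-TZVP the same member is lower in 737, the other in 1, and the call is too close in 25; this pair was itself counted for the class.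

On a further pair from this class, the difference at ωB97M-V/def2-TZVP can be put equal to the one at B3LYP-D3(BJ)/def2-SVP, a rule that is off by 2.0 kcal/mol or less eight times out of ten; of the 763 ranked pairs the ranking survives in 737; for a single reaction energy the median shift is 3.6 kcal/mol: at least twice a difference's 0.9 kcal/mol; the accuracy of either level is not what these counts test.

This pair's own difference changes by 1.4 kcal/mol between the two settings, within the rule's 2.0 kcal/mol; and the ethyl member keeps the lower reaction energy from B3LYP-D3(BJ)/def2-SVP to ωB97M-V/def2-TZVP.

How often such an estimate holds was counted on some computed cases of the class; for further cases it may hold less often.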